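Which bonds change in `CN(C)C(=O)c1ccc[c:9](-[c:6]2[n:8][o:2][c:7](=O)[o:1]2)c1>>CN(C)C(=O)c1ccc[c:9]([N:8]=[C:6]=[O:1])c1.O=[C:7]=[O:2]`, and what barrier does this step carry?

As drawn, from left to right, this step is a loss of carbon dioxide from a dioxazolone to an isocyanate (the Lossen type).

C9-N8 has to form, and three bonds have to break: C9-C6, N8-O2 and C7-O1. The reactant `CN(C)C(=O)c1ccc[c:9](-[c:6]2[n:8][o:2][c:7](=O)[o:1]2)c1` is a single neutral molecule, a benzene ring with two substituents in a meta relation: a dimethylamide group and the dioxazolone ring, which is attached through C9. The dioxazolone is a five-membered ring that runs, in sequence, through C6, N8, O2, C7 and O1. C6 is the ring atom that bears the aryl carbon C9; it has a double bond to N8 and a single bond to O1. N8 has C6 and O2 as its two neighbours and carries no further substituent. O2 and O1 each have two single bonds, and both are bonded to C7. C7 also bears a carbonyl oxygen outside the ring, an atom without a label. At C9 the remaining two neighbours are carbons of the benzene ring. The dimethylamide group stands on the ring carbon meta to C9, and its nitrogen bears two methyl groups.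

Two molecules stand on the right, and the five-membered ring is gone. In `CN(C)C(=O)c1ccc[c:9]([N:8]=[C:6]=[O:1])c1` the new C9-N8 bond puts nitrogen on the benzene ring, and N8 keeps its double bond to C6. C6-O1 rises to a double bond, which leaves C6 with two double bonds and no bond to the aryl carbon. In `O=[C:7]=[O:2]` O2-C7 rises to a double bond, and C7 bears two double bonds to oxygen, one of them the carbonyl bond of the reactant.

Both barriers count from the reactant at its lowest located minimum, at B3LYP-D3(BJ)/def2-SVP in the gas phase, with geometries and harmonic frequencies of that level; in this class one molecule passes through the saddle point.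

The energy that vibrations keep at absolute zero, the zero-point energy, differs between starting point and saddle point: that difference is added.

42.1 kcal/mol in electronic energy, 38.9 kcal/mol with zero-point energy: a correction of -3.2 kcal/mol.

In the 233 reactions counted for this class the median correction is -3.2 kcal/mol, four in five from -3.3 kcal/mol to -3.0 kcal/mol.

Among these reactions a correction of -3.2 kcal/mol brought the electronic barrier to the one with zero-point energy, within a margin of 0.2 kcal/mol, in at least four cases in five.

Here: 42.1 kcal/mol less 3.2 kcal/mol leaves 38.9 kcal/mol, against 38.9 kcal/mol computed: 0.0 kcal/mol apart, inside the margin.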